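The ring in which the bonds change has five atoms at the saddle point, and each of them carries a label in the reaction as drawn: `[CH:8]#[N+:7][NH-:4].COC[C:1](C(=O)OC)=[CH2:3]>>COC[C@:1]1(C(=O)OC)[CH:8]=[N:7][NH:4][CH2:3]1`. Read around that ring, they are C8, N7, N4, C3 and C1. The step drawn here, read from left to right, is a 1,3-dipolar cycloaddition of a nitrile imine to an alkene.

The three-atom partner, `[CH:8]#[N+:7][NH-:4]`, is a chain of C8, N7 and N4. C8 bears one hydrogen and is joined to N7 by a triple bond. N7 carries the formal plus charge, and N4 carries the formal minus charge and one hydrogen. Neither end of this chain bears any further group.

The alkene, `[CH2:3]=[C:1](COC)C(=O)OC`, has C1 and C3 as the two carbons of its double bond. C3 is a methylene end with two hydrogens. C1 bears no hydrogen; its two groups are a methoxymethyl group and a methyl ester group.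

Two bonds form, each between an end of the chain and a carbon of the alkene. C8-C1 is a new bond, and it puts the carbon end of the chain on the alkene carbon with the two groups. N4-C3 is the other new bond, and it puts the nitrogen end of the chain on the methylene end. C1-C3 drops to a single bond, and C8-N7 drops to a double bond. N7-N4 is drawn as a single bond on both sides of the arrow.

The product, `COC[C@:1]1(C(=O)OC)[CH:8]=[N:7][NH:4][CH2:3]1`, holds a new five-membered ring and has no formal charges. In it, C1 bears C8, C3, the methoxymethyl group and the methyl ester group, and it is drawn with a defined configuration. C8 bears one hydrogen, N4 bears one hydrogen, and C3 is a ring methylene.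

Counted from the separated molecules; in this class two molecules meet at the saddle point; all at B3LYP-D3(BJ)/def2-SVP, geometries and harmonic frequencies too, as ideal gases at 298.15 K and 1 atm each. Added here are the changes in zero-point energy and thermal enthalpy and the entropy term, which is minus the temperature times the change in entropy. The barrier goes from 2.2 kcal/mol in electronic energy to 15.9 kcal/mol in free energy: by +13.7 kcal/mol. The entropy term alone comes to +12.8 kcal/mol: at the saddle point two molecules move as one unit, and free motion has turned into vibration. In the 176 reactions counted for this class the median correction is +13.2 kcal/mol, four in five from +12.5 kcal/mol to +14.3 kcal/mol; here it lies inside that range. What to try on a further reaction of the class: add 13.2 kcal/mol, allow a margin of 1.1 kcal/mol; at least four cases in five stayed inside that. Here: 2.2 kcal/mol plus 13.2 kcal/mol makes 15.4 kcal/mol, against 15.9 kcal/mol computed: 0.5 kcal/mol apart, inside the margin.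

How often such an estimate holds was counted on some computed cases of the class; for further cases it may hold less often.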